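How high is the barrier that confronts this ring when it begins to move? The drawing comes first: `COc1c(OC)cc2c([c:2]([n:5]cn2)[N:3]2[CH2:8][CH2:1][CH:4]([CH2:7]C#N)[CH2:9][CH2:6]2)c1`. A quinazoline with methoxy groups on its benzene ring carries at C2 the nitrogen N3 of a piperidine, and C2 is also bonded to the ring nitrogen N5. The saturated ring runs from N3 through C6, C9, C4, C1 and C8 and back to N3, while C4 bears a cyanomethyl arm through C7, with the nitrile at its end. The moving part is the chain C6-C9-C4-C1-C8-N3, and the quinazoline and the arm are carried along with it. What happens here is a piperidine ring passing out of its chair. The chair is the one in which C7 on C4 is axial. The path starts from this chair, which need not be the lower one. Both geometries and energies were obtained with OrbMol v2, which is a neural network potential.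

Shown only the drawing and the motion, the forecaster began from cyclohexane, taking the climb of that ring from its chair to a half-chair-like crest and on to its twist-boat as the reference. It judged that this start was not the best chair, for the arm on C4 sat axial and touched both the ring and the axial hydrogens on the carbons flanking N3. Twisting relieved most of that cost, which brought both crest and end down relative to the start, though the slim arm and its linear nitrile kept the effect modest. It then read N3 as partly flattened by its link to the electron-poor carbon C2, helped by N5, and took this to make the ring a little easier to distort around C6 and C8. The neighbouring hydrogen on the fused benzene ring pressed on the amine, and puckering near N3 seemed likely to ease that contact only a little. It set the methoxy groups aside as too remote to matter. On these grounds it placed both the barrier and the twist-boat somewhat below the cyclohexane values.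

The potential mimics ωB97M-V with def2-TZVPD. The two minima are a chair and a twist-boat. Gas-phase electronic energy is meant, counted from the starting form, unless noted. The computation gives an 8.3 kcal/mol barrier in electronic energy. The path was traced from a single starting conformer. For the barrier in electronic energy the guess came to 9.0 kcal/mol, 0.7 kcal/mol too high. The calculation also gives a barrier of 8.6 kcal/mol in free energy at 298 K, Grimme's treatment of low modes. The second minimum sits 2.7 kcal/mol above the first in electronic energy. On end minus start in electronic energy the forecaster named 4.0 kcal/mol, which is 1.3 kcal/mol too high. In free energy at 298 K, the end minus the start is 2.7 kcal/mol. The path also carries a return barrier of 5.6 kcal/mol in electronic energy. The atom N3 is where the piperidine meets the quinazoline, and its surroundings can be followed along the path. The total of the bond angles around N3 is about 345° in the chair, 357° at the saddle and about 345° in the twist-boat. The twist about C2-N3 (zero when flat) is about 25° at the transition state. The opposite chair lies beyond this step and was not computed.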